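In `CNC(=O)/[CH:2]=[CH:9]\[O:1][CH2:3]/[CH:4]=[CH:8]/C` the ether oxygen O1 joins two unsaturated pieces. On one side stands the vinyl carbon C9, double-bonded to C2, and C2 bears the N-methyl amide group. On the other side stands the methylene C3, then the double bond between C4 and C8, and C8 bears a methyl group.

Which bonds must change to reach `CNC(=O)[C@@H:2]([C@@H:8](C)[CH:4]=[CH2:3])[CH:9]=[O:1]`? C2-C8 forms and O1-C3 breaks. C9-O1 rises to a double bond and becomes the aldehyde, C3-C4 rises to a double bond and becomes the terminal vinyl group, while C2-C9 drops to a single bond and C4-C8 drops to a single bond. At the transition state the reacting atoms form a ring of six atoms, in a chair shape.

How high is the saddle point, and what does that question mean for one and the same structure? A convention comes before any answer: the level is ωB97M-V/def2-TZVP//B3LYP-D3(BJ)/def2-SVP in the gas phase and the energies are given in electronic energy, unless something else is named; a barrier is counted from the reactant at its lowest located minimum. In that convention the computed result is a barrier in electronic energy above the reactant at its lowest located minimum at ωB97M-V/def2-TZVP//B3LYP-D3(BJ)/def2-SVP in the gas phase that comes to 26.5 kcal/mol.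

From where else can the count begin? Following the path back from the saddle point leads to a minimum of its own, and from there the calculation finds a barrier in electronic energy above the minimum at the reactant end of the path at ωB97M-V/def2-TZVP//B3LYP-D3(BJ)/def2-SVP in the gas phase that comes to 25.0 kcal/mol.

What does the vibrational ground state do to the number? As for the correction, going from electronic energy to electronic energy with zero-point energy at B3LYP-D3(BJ)/def2-SVP in the gas phase lowers the barrier, counted from the reactant at its lowest located minimum, by 1.1 kcal/mol. The saddle point then stands at a barrier in electronic energy with zero-point energy above the reactant at its lowest located minimum at ωB97M-V/def2-TZVP//B3LYP-D3(BJ)/def2-SVP in the gas phase that comes to 25.3 kcal/mol.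

What comes with thermal energy? Here going from electronic energy to enthalpy at B3LYP-D3(BJ)/def2-SVP in the gas phase lowers the barrier, counted from the reactant at its lowest located minimum, by 1.7 kcal/mol, and the optimised structures yield a barrier in enthalpy above the reactant at its lowest located minimum at ωB97M-V/def2-TZVP//B3LYP-D3(BJ)/def2-SVP in the gas phase that comes to 24.7 kcal/mol.

What happens once entropy enters? With every vibration taken as harmonic, the outcome is a barrier in free energy (harmonic, 1 atm) above the reactant at its lowest located minimum at ωB97M-V/def2-TZVP//B3LYP-D3(BJ)/def2-SVP in the gas phase that comes to 27.5 kcal/mol.

How are the softest vibrations to be handled? In the treatment after Grimme, each vibration's entropy is placed between that of a harmonic oscillator and that of a free rotor, closer to the rotor the softer the vibration is, while zero-point energy and enthalpy remain harmonic. Treated this way, the step has a barrier in free energy (low modes after Grimme, 1 atm) above the reactant at its lowest located minimum at ωB97M-V/def2-TZVP//B3LYP-D3(BJ)/def2-SVP in the gas phase that comes to 26.6 kcal/mol. Set against the starting kind of energy, going from electronic energy to free energy (low modes after Grimme, 1 atm) at B3LYP-D3(BJ)/def2-SVP in the gas phase moves the barrier, counted from the reactant at its lowest located minimum, by 0.1 kcal/mol, which counts as about the same.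

Which number belongs to the other standard state? For this step with one reactant and one product the calculation arrives at a barrier in free energy (low modes after Grimme, 1 M) above the reactant at its lowest located minimum at ωB97M-V/def2-TZVP//B3LYP-D3(BJ)/def2-SVP in the gas phase that comes to 26.6 kcal/mol.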